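In the drawn reaction `c1coc([C:4](/[CH:2]=[CH:9]\[CH:7]=[CH2:6])=[C:8]=[O:5])n1>>c1coc([C:4]2=[CH:2][CH:9]=[CH:7][CH2:6][C:8]2=[O:5])n1`, an oxazole ring hangs on C4, joined through the ring carbon that lies between its oxygen and its nitrogen. C4 carries that ring, the ketene carbon C8 and the chain carbon C2, and it holds no hydrogen. C8, next to it, bears O5 and no other group. At the far end of the chain, C6 is a methylene end with two hydrogens, bonded to C7. C2, C9 and C7 each carry one hydrogen and no other group.

The step drawn here, read from left to right, is a six-electron ring closure of a dienylketene to a cyclohexa-2,4-dienone.

What does the reactant look like as a whole? The reactant `[CH2:6]=[CH:7]/[CH:9]=[CH:2]\[C:4](=[C:8]=[O:5])c1ncco1` is a ketene: C4, C8 and O5 form the cumulated unit, with the double bonds C8-C4 and C8-O5. From C4 runs a chain of four carbons, C2, C9, C7 and C6, with the double bonds C2-C9 and C7-C6 and the single bond C9-C7 between them. As drawn, C4 and C7 stand cis across C2-C9. Counted from C8 through C4, C2, C9 and C7 to C6, the run holds six carbons.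

Which bond is new? One bond forms: C8-C6 joins the ketene carbon to the methylene end. These are the two ends of the run, so a six-membered ring closes. No bond breaks.

What becomes of the other bonds of the run? C8-C4 drops to a single bond. C4-C2 rises to a double bond. C2-C9 drops to a single bond. C9-C7 rises to a double bond. C7-C6 drops to a single bond. C8-O5 is drawn double on both sides of the arrow.

What does the product carry at these atoms? In the dienone `[O:5]=[C:8]1[CH2:6][CH:7]=[CH:9][CH:2]=[C:4]1c1ncco1`, C8 is a ring carbonyl carbon with O5 on it. C6 is a ring methylene between C8 and C7, and it keeps its two hydrogens. The double bonds of the ring are C4-C2 and C9-C7. The oxazole ring still sits on C4, now a ring carbon, directly beside the carbonyl carbon C8 and at one end of the double bond C4-C2.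

Counted from the minimum at the reactant end of the path, the energies are electronic, at B3LYP-D3(BJ)/def2-SVP in the gas phase; how far a bond has come is measured by the share made of its change in Wiberg bond order from end to end of the path. 5.9 kcal/mol up to the saddle point, -30.2 kcal/mol from end to end of the path. At the saddle point C8-C6 measures 2.25 Å (bond order 0.26).

26%: so far the forming bond has come at the saddle point; over 94 steps of the class, computed alike, the median is 28%, and the middle eight tenths run from 25% to 29%: this step lies at the lower edge of that span. Up to a reaction energy of -28.2 kcal/mol, their median, these steps make up the more downhill half, with saddle points at a median of 27%; the other half at 28%: in this class the two halves do not part clearly; this step is of the more downhill half. Three classes, computed alike and ordered by their median reaction energies, each with that median and, behind it, the median of how far the bonds have come at its saddle points: a 1,3-dipolar cycloaddition of an azomethine ylide to an alkene, 258 steps: -43.0 kcal/mol, 27%; this step's class, 94 steps: -28.2 kcal/mol, 28%; a loss of carbon monoxide from a furan-2,3-dione to an alpha-oxoketene, 158 steps: +18.8 kcal/mol, 69%.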